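Going by the drawing, start with the groups in the reaction `C=[C:6](O)[N:4](O)[CH:1]=[C:9](N)N>>C=[C:6](O)[C:9](N)(N)/[CH:1]=[N:4]/O`: two amino groups sit on C9, a hydroxyl group sits on N4, and C6 carries a hydroxyl group and a methylene end. What is called its class here: steps of two public data sets, computed anew, whose bonds form, break and change in order between the same elements and in the same pattern as this one's.

The starting material is a single open-chain molecule with no ring, and the atoms that matter lie along the chain C6, N4, C1, C9. N4 has three bonds to heavy atoms: one to C6, one to C1 and one to the oxygen of its hydroxyl group. C6 is one carbon of a carbon-carbon double bond, with the methylene end as the other. C1 and C9 are the two carbons of a second carbon-carbon double bond, and C1 bears a single hydrogen. N4 therefore carries two alkenyl arms, one through C6 and one through C1.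

In this step C6-C9 forms, joining the two ends of that chain. N4-C6 breaks, and C6 leaves the nitrogen for the carbon that bears the amino groups. N4-C1 rises to a double bond, and C9-C1 drops to a single bond. At the saddle point the reacting atoms C6, N4, C1 and C9 form a ring of four atoms. The product is an oxime, with C1 and N4 as its carbon-nitrogen double bond, and C9 now bears two amino groups, C1 and C6. The hydroxyl groups, the amino groups and the methylene end keep their bonds, and no hydrogen changes place.

Counted from the minimum at the reactant end of the path: electronic energies, gas phase, geometries from B3LYP-D3(BJ)/def2-SVP throughout. This step's barrier is 77.0 kcal/mol at M06-2X/def2-TZVP and 76.1 kcal/mol at ωB97M-V/def2-TZVP: it moves by -0.9 kcal/mol. Eight of ten of the 196 steps of its class computed alike show a move between -2.2 kcal/mol and 0.0 kcal/mol, with a median of -1.6 kcal/mol: this step lies inside that span. A next step of this class computed alike: its barrier at M06-2X/def2-TZVP plus the class's median, give or take 1.6 kcal/mol, is what to expect at ωB97M-V/def2-TZVP: it held in eight of ten or more of these steps. For this step too the sum came within the allowance: 75.4 kcal/mol, 0.7 kcal/mol from its barrier at ωB97M-V/def2-TZVP; without the median added the miss is 0.9 kcal/mol; this step is one of the 196 steps counted.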